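The forecaster's first thought on seeing `C[C:7]1(O)[N:9]=[N:3][C:2](C)(C)[O:6]1>>C[C:7](O)=[O:6].C[C:2](C)=[N+:3]=[N-:9]` was that a five-membered ring should fall apart into two molecules. What can be read off the drawing before anything is estimated? The ring holds C7, N9, N3, C2 and O6. C7 bears a methyl group and a hydroxyl group, C2 bears two methyl groups, and N9 and N3 are joined by a double bond. O6 bridges the two carbons. Two bonds break, C7-N9 and C2-O6, and no bond forms. C7-O6 rises to a double bond, and C2-N3 rises to a double bond as well. N9-N3 is drawn double on both sides of the arrow. On the right stand `CC(=O)O` and `CC(C)=[N+]=[N-]`.

What, then, has to be estimated? A height, two distances and a position along the path. Each of them needs an argument of its own.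

Start with the height. The forecaster reasoned that the whole cost would lie in cleaving the ring. It reasoned that the new pi bonds appearing on the way would offset part of that cost. The forecaster argued that forming a carbonyl carbon stabilised by two oxygens should make the barrier lower than in a plain ketone-forming case.

What about the distances? The forecaster thought about what each ring carbon could bear. Positive character at C2 should be stabilised by the two methyl groups and by the lone pair of the neighbouring nitrogen. Negative charge on the oxygen end would be accommodated by C7. The forecaster expected C2-O6 to be stretched well beyond a normal single bond. Loss of N9 from C7 should also be easy once O6 began to donate into that carbon. The forecaster pictured C7-N9 as clearly weakened and only partly elongated.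

And the position along the path? The forecaster assumed that the reaction would release energy. The forecaster concluded that the transition state would lie roughly midway.

Now each of these can be tested, one at a time. Does the path stop anywhere between the ring and the two products? The path runs in one stage.

How high is the climb, and does the answer depend on the method chosen? Energies are given in electronic energy at M06-2X/def2-TZVP//B3LYP-D3(BJ)/def2-SVP in the gas phase, unless something else is named, and a barrier is counted from the minimum at the reactant end of the path. Keeping the structures of the saddle point and of the minima on both sides as B3LYP-D3(BJ)/def2-SVP gave them, the barrier in electronic energy above the minimum at the reactant end of the path in the gas phase is 30.4 kcal/mol at B3LYP-D3(BJ)/def2-SVP, 38.4 kcal/mol at ωB97M-V/def2-TZVP and 38.7 kcal/mol at M06-2X/def2-TZVP. The blind forecast of 28.0 kcal/mol for the barrier in electronic energy above the minimum at the reactant end of the path at M06-2X/def2-TZVP//B3LYP-D3(BJ)/def2-SVP in the gas phase was 10.7 kcal/mol too low.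

A barrier says nothing about the balance between the two ends, so that has to be asked separately. For this step the calculation has a reaction energy of 10.0 kcal/mol in electronic energy between the minima at the two ends of the path at M06-2X/def2-TZVP//B3LYP-D3(BJ)/def2-SVP in the gas phase. The step is uphill between these minima, so the forecaster's assumption that it would release energy does not hold at this level.

Next, the geometry. What happens to the bond between the carbon bearing the hydroxyl group and N9? The optimised structures have C7-N9 at 1.51 Å at the reactant end of the path and then C7-N9 at 1.95 Å at the transition state. The forecast of 1.85 Å for C7-N9 was 0.10 Å too short, which counts as a hit.

The same question goes to the other breaking bond. Here the computed path has C2-O6 at 1.42 Å at the reactant end of the path and then C2-O6 at 2.01 Å at the transition state. The forecast of 2.10 Å for C2-O6 was 0.09 Å too long, which counts as a hit.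

Distances alone leave open how much bonding remains, and that needs a measure of its own. By bond order is meant the Wiberg bond order in the IAO basis, by charge the IAO charge, at B3LYP-D3(BJ)/def2-SVP. The two breaking bonds appear as C7-N9 with a bond order of 0.46 at the transition state and C2-O6 with a bond order of 0.33. The remaining bonds of the ring carry N9-N3 with a bond order of 2.09, C7-O6 with a bond order of 1.40 and C2-N3 with a bond order of 1.31.

How far has each breaking bond come from where it started? C7-N9 has made 50% of its change in bond order, and C2-O6 has made 65% of its change in bond order. On average the two breaking bonds stand at 57% of their change in bond order.

One question remains, the place of the saddle point along the path. The blind forecast that the transition state would be central holds: this is a central transition state.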